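`[CH2:9]=[S+:7][O-:4].C[C:6](C)=[CH:1]C(F)(F)F>>C[C:6]1(C)[O:4][S:7][CH2:9][C@@H:1]1C(F)(F)F`

`[CH2:9]=[S+:7][O-:4].C[C:6](C)=[CH:1]c1cccnc1>>C[C:6]1(C)[O:4][S:7][CH2:9][C@@H:1]1c1cccnc1`

One class holds both reactions shown: taken from left to right as drawn, either one is a 1,3-dipolar cycloaddition of a sulfine (a thiocarbonyl oxide) to an alkene.

Common to the trifluoromethyl member and the 3-pyridyl member: the left-hand side holds the same sulfine, with methylene carbon C9 double-bonded to S7 and O4 attached to S7, formal plus on sulfur and formal minus on oxygen. Each left-hand side also holds an alkene with its double bond between C1 and C6, two methyl groups on C6 and one hydrogen on C1. The right-hand side of each reaction is a single uncharged molecule, a saturated five-membered ring: C6 bonded to O4, O4 to S7, S7 to C9, C9 to C1, and C1 to C6. Two bonds are new on that side: C9-C1 forms and O4-C6 forms. Two drawn double bonds are gone: C9-S7 drops to a single bond and C1-C6 drops to a single bond. The formal charges on S7 and O4 are gone as well.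

One group differs. The trifluoromethyl member has a trifluoromethyl group on C1, and the 3-pyridyl member has a 3-pyridyl ring, attached through a ring carbon, on C1. On the left-hand side that group sits directly on an alkene carbon; on the right-hand side it sits directly on a ring carbon, one end of C9-C1. On both sides, then, it stands on an atom whose bonds change.

Reactants and products keep the structures optimised at B3LYP-D3(BJ)/def2-SVP, where their harmonic frequencies are computed as well; a reaction energy is, for both members, the difference between the separate, relaxed molecules of the two sides, left-hand side subtracted from right-hand side; lower means more negative or less positive, and a lower member is named only where the two differ by more than 1.0 kcal/mol; what is compared throughout is the reaction energy at B3LYP-D3(BJ)/def2-SVP in the gas phase; in the free energies the temperature is 298.15 K and each molecule is an ideal gas at 1 atm; a product that is one molecule has less free motion than the two reactants had, and only the free energy counts that loss of entropy.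

In electronic energy the trifluoromethyl member shows a reaction energy of -48.2 kcal/mol, the 3-pyridyl member one of -46.4 kcal/mol: a difference of 1.8 kcal/mol, and the trifluoromethyl member lies lower.

The reaction energies in free energy are -28.9 kcal/mol (the trifluoromethyl member) and -27.8 kcal/mol (the 3-pyridyl member); the trifluoromethyl member's reaction energy is the lower of the two, by 1.1 kcal/mol.

The 3-pyridyl member's reaction energy less the trifluoromethyl member's equals the energy of an exchange on paper, in which the 3-pyridyl member's reaction runs forwards and the trifluoromethyl member's backwards.

As the kind of energy changes, the trifluoromethyl member's reaction energy shifts by +19.3 kcal/mol, the 3-pyridyl member's by +18.6 kcal/mol: the difference goes from +1.8 kcal/mol to +1.1 kcal/mol, a change of 0.7 kcal/mol.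

Within the class (480 counted pairs from 376 reactions), one reaction energy shifts by 18.6 kcal/mol and a pair's difference by 0.5 kcal/mol (median sizes); in eight pairs out of ten the difference changes by 1.0 kcal/mol at most; a lower member can be named in electronic energy in 374 pairs: in free energy the same member is lower in 337, the other in none, and the call is too close in 37; that count includes this pair.

On a further pair from this class, the difference in free energy can be put equal to the one in electronic energy, a rule that is off by 1.0 kcal/mol or less eight times out of ten; in 337 of the 374 ranked pairs the lower member stays the same; single reaction energies are shifted at least twice as much, 18.6 kcal/mol against 0.5 kcal/mol in the median; what is measured is the change of the kind of energy, not the error of the harmonic treatment.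

In this pair the difference changes by 0.7 kcal/mol, within the rule's 1.0 kcal/mol; in electronic energy as in free energy, the lower reaction energy belongs to the trifluoromethyl member.

How often such an estimate holds was counted on some computed cases of the class; for further cases it may hold less often.

A basis as small as def2-SVP describes oxidised sulfur poorly. On the same geometries the more reliable ωB97M-V/def2-TZVP gives electronic reaction energies of -38.6 kcal/mol for the trifluoromethyl member and -38.5 kcal/mol for the 3-pyridyl member. By those values the two reaction energies are too close to rank. In free energy, by the same corrections as above, they become -19.3 kcal/mol for the trifluoromethyl member and -19.9 kcal/mol for the 3-pyridyl member, so there the two reaction energies are too close to rank.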